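The bonds to be broken and made in `N#Cc1cccc([C@:6]2(C(F)(F)F)[CH2:7][C:3](=O)[O:4]2)c1>>N#Cc1cccc([C:6](C(F)(F)F)=[O:4])c1.O=[C:3]=[CH2:7]` are C7-C6 and O4-C3 on the one side, C7-C3 and C6-O4 on the other. As drawn, from left to right, this step is a [2+2] cycloreversion of a beta-lactone to a ketene and a carbonyl compound. The reactant holds a four-membered ring: O4 is joined to both C3 and C6, and C7 links C6 to C3. C3 is the lactone carbonyl carbon, and its exocyclic oxygen carries no label and keeps its double bond to C3 in the ketene. C7 is a methylene carbon with two hydrogens, and no hydrogen moves in this step. C6 is the quaternary ring carbon and the one stereocentre as drawn. Beyond O4 and C7 it bears a trifluoromethyl group and an aryl ring, and that ring carries a cyano group meta to C6. The aryl ring, the trifluoromethyl group and the cyano group stand outside the bonds that change, and all three pass unaltered into the same product.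

The ring is cut at two places. C7-C6 breaks and O4-C3 breaks. These two ring bonds share no atom, so the ring divides into a fragment of C6 and O4 and a fragment of C7 and C3. The two remaining ring bonds stay in place: C6-O4 rises to a double bond, and C7-C3 rises to a double bond. One molecule on the left gives two on the right. New in the ketone is the carbonyl group at C6, which now bears O4, the aryl ring and the trifluoromethyl group, and the stereocentre at C6 is gone. New in the ketene is the cumulated pair of double bonds at C3, which joins C7 on one side and its oxygen on the other.

In this class one molecule passes through the saddle point; level, geometries and harmonic frequencies: B3LYP-D3(BJ)/def2-SVP; an ideal gas, 298.15 K, 1 atm; barriers count from the reactant at its lowest located minimum. Added here are the changes in zero-point energy and thermal enthalpy and the entropy term, which is minus the temperature times the change in entropy. The barrier goes from 53.2 kcal/mol in electronic energy to 50.1 kcal/mol in free energy: by -3.1 kcal/mol. The entropy term alone comes to -0.7 kcal/mol: a single molecule keeps its translation and nearly all its rotation on the way to the saddle point. Over 166 counted reactions of the class: a median of -3.4 kcal/mol, -4.2 kcal/mol to -2.7 kcal/mol for four in five; here it lies inside that range. A margin of 0.8 kcal/mol around the electronic barrier less 3.4 kcal/mol took in at least four in five of these reactions: keep it for a further reaction. 53.2 kcal/mol less 3.4 kcal/mol leaves 49.8 kcal/mol; computed: 50.1 kcal/mol; the gap, 0.3 kcal/mol, lies inside the margin.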